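Which groups sit on or next to the reacting atoms of `O=c1o[cH:5][cH:1][cH:2][cH:6]1.C[C:7](c1ccc(F)cc1)=[CH2:4]>>C[C@@:7]1(c2ccc(F)cc2)[C@H:6]2C(=O)O[C@H:5]([CH:1]=[CH:2]2)[CH2:4]1`? In the pyrone, the four ring carbons C5, C1, C2 and C6 carry one hydrogen each. C5 is bonded to the ring oxygen, and C6 is bonded to the carbonyl carbon. That oxygen and that carbonyl carbon are bonded to each other, and the ester group they form completes the six-membered ring between C5 and C6. In the alkene, C7 carries a methyl group and a para-fluorophenyl group, and C4 is a methylene end with two hydrogens.

As drawn, from left to right, this step is a Diels-Alder reaction of a 2-pyrone with an alkene.

Which atoms of the two molecules become joined? Two bonds form. C6-C7 joins the ring carbon beside the carbonyl group to the alkene carbon that bears the methyl and the aryl group. C5-C4 joins the ring carbon beside the ring oxygen to the methylene end.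

What happens to the bonds already present? Written with localised bonds, the pyrone has its double bonds at C1-C5 and C6-C2, with C2-C1 as the single bond between them. C1-C5 drops to a single bond. C6-C2 drops to a single bond. C2-C1 rises to a double bond. On the alkene side, C7-C4 drops to a single bond. Nothing leaves in this step: every atom of the two molecules stands in the product.

What does the product look like around these atoms? C5 now holds the ring oxygen, one hydrogen, C1 and C4. C6 holds the carbonyl carbon, one hydrogen, C2 and C7. C7 holds the methyl group, the para-fluorophenyl group, C6 and C4, and C4 is a methylene link between C5 and C7. The atoms C5, C1, C2, C6, C7 and C4 make up a six-membered carbon ring. The ester group stands as a bridge across that ring, from C5 to C6, and the one remaining carbon-carbon double bond of the ring is C2-C1. The product is drawn with a defined configuration at C5, C6 and C7.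

How far a bond has come means the share that it has made of its change in Wiberg bond order between the path's two ends; energies are electronic, at B3LYP-D3(BJ)/def2-SVP, in the gas phase, counted from the complex of the two partners. 24.2 kcal/mol is the barrier, -9.8 kcal/mol the reaction energy. The saddle point has C6-C7 at 2.74 Å (bond order 0.19) and C5-C4 at 1.92 Å (bond order 0.54). There the two forming bonds have come 38% of their way on the mean; in its class, 32 steps computed alike, the median is 40% and eight of ten lie between 37% and 42%: this step lies at the lower edge of that span, within a point of its end. Cut in two at their median reaction energy, -13.6 kcal/mol, these steps part so: the more downhill half has its saddle points at a median of 40%, the other half at 42%: in this class the bonds have come less far at the saddle points of the more downhill steps; this step is of the less downhill half. Its class beside two others computed alike, in the order of their median reaction energies; each gives that median and the median of how far the bonds have come at the saddle points: 123 steps of the kind a 1,3-dipolar cycloaddition of an azomethine imine to an alkene: -37.4 kcal/mol, 31%; this step's own class, 32 steps: -13.6 kcal/mol, 40%; 34 steps of the kind a [2+2] cycloreversion of a cyclobutanone to a ketene and an alkene: +22.7 kcal/mol, 52%. A next step of this step's class has 3 points to allow for around the class's median: eight of ten or more of its steps keep within that; less far the more downhill that next step is. With the geometries unchanged, a better level, ωB97M-V/def2-TZVP, gives this step a barrier of 28.2 kcal/mol and a reaction energy of -18.1 kcal/mol. At ωB97M-V/def2-TZVP the median reaction energy for this step's class would be about -21 kcal/mol in place of -13.6 kcal/mol.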